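`C[C:9](=O)[C@:6](C)(N)[CH2:2][OH:4]`

In the reactant, the ketone carbon C9 bears a methyl group and its carbonyl oxygen, and it is joined to C6, a stereocentre that carries a further methyl group and an amino group. The remaining substituent on C6 is the methylene carbon C2, which bears the hydroxyl oxygen O4. The reaction as drawn is `C[C:9](=O)[C@:6](C)(N)[CH2:2][OH:4]>>C[C:6](N)=[CH2:2].C[C:9](=O)[OH:4]`. The steps classed with this one are steps that start from one molecule, taken from two public data sets and computed anew; they share one pattern of bonds with it: a carbon-oxygen bond forms, a carbon-carbon bond breaks, a carbon-oxygen bond breaks and a carbon-carbon single bond becomes a double bond. The sorting looks at the changing bonds and at which of them share an atom, at nothing beyond in the molecule; the members hold up to 10 non-hydrogen atoms. Here the carbon-oxygen bond that forms is C9-O4, which joins the hydroxyl oxygen to the ketone carbon. The carbon-carbon bond that breaks is C6-C9, the link between the stereocentre and the ketone carbon. The carbon-oxygen bond that breaks is C2-O4, and C6-C2 rises to a double bond. The two bonds that break share no atom, whereas C9-O4 shares C9 with one of them and O4 with the other. At the saddle point C9, C6, C2 and O4 form a ring of four atoms. The products are two molecules: the enamine `[CH2:2]=[C:6](C)N`, in which C6 bears the amino and methyl groups on its double bond to C2, and acetic acid `C[C:9](=O)[OH:4]`, in which C9 bears the hydroxyl oxygen O4 beside its carbonyl oxygen. One level throughout, B3LYP-D3(BJ)/def2-SVP, gas phase, geometries and harmonic frequencies included; in this class one molecule passes through the saddle point; each barrier is taken from the minimum at the reactant end of the path. Vibrations keep half a quantum each even at absolute zero: the zero-point energy; its change on the way to the saddle point goes into the barrier. With zero-point energy the barrier of this step reads 61.0 kcal/mol, in electronic energy 63.9 kcal/mol: they differ by the correction, -2.9 kcal/mol. In the 325 steps counted for this class the median correction is -3.1 kcal/mol, four in five from -4.3 kcal/mol to -2.0 kcal/mol; this step's correction lies inside that range. With only the electronic barrier of a further step in hand: take off 3.1 kcal/mol, keep 1.2 kcal/mol as margin; at least four of five counted steps lay inside. For this step the median correction gives 60.8 kcal/mol, the computed barrier 61.0 kcal/mol: a gap of 0.2 kcal/mol, inside the margin.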